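Read the groups on the reacting atoms straight off the reaction as drawn: `C1CO[B:9]([CH2:8][CH:4]=[CH2:2])O1.CCC[CH:7]=[O:3]>>CCC[C@@H:7]([CH2:2][CH:4]=[CH2:8])[O:3][B:9]1OCCO1`. As drawn, from left to right, this step is an allylboration of an aldehyde.

What sits on the boron, B9? You find two oxygens and one carbon, C8. Those two oxygens belong to a five-membered ring of boron, two oxygens and two methylene carbons. C8 is the methylene end of an allyl group: it carries two hydrogens and is joined to C4, which bears one hydrogen and a double bond to the terminal methylene carbon, C2. And the other molecule? Its carbonyl carbon, C7, carries one hydrogen and a propyl chain, and it has a double bond to O3.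

Which bonds have to change? Read the labels across the arrow. Two bonds form, C2-C7 and B9-O3, and one breaks, C8-B9. So the allyl group reaches C7 through C2, the end that was not on boron. C4-C8 rises to a double bond, C2-C4 drops to a single bond, and O3-C7 drops to a single bond. At the saddle point the reacting atoms B9, O3, C7, C2, C4 and C8 form a ring of six atoms, a boat.

What is new in the product? C7 is now a stereocentre bearing hydrogen, the propyl chain, O3 and C2, and the new chain ends in a terminal double bond between C4 and C8. B9 now bears O3 and keeps its two ring oxygens.

Geometries from B3LYP-D3(BJ)/def2-SVP; on them electronic energies in the gas phase, barriers from the separated molecules. Between B3LYP-D3(BJ)/def2-SVP and B3LYP-D3(BJ)/def2-TZVP this step's barrier moves by +6.4 kcal/mol: from 6.8 kcal/mol to 13.2 kcal/mol. For that change the class's median is +6.8 kcal/mol over 56 steps computed alike; eight of ten lie between +5.6 kcal/mol and +8.1 kcal/mol; this step lies inside that span. Add the class's median to a barrier at B3LYP-D3(BJ)/def2-SVP: in eight of ten or more of these steps the sum lay within 1.3 kcal/mol of the barrier at B3LYP-D3(BJ)/def2-TZVP; on a next step of the class allow for as much. On this step itself 6.8 kcal/mol with the median added gives 13.6 kcal/mol, 0.4 kcal/mol from the 13.2 kcal/mol at B3LYP-D3(BJ)/def2-TZVP: within that allowance.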